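Which bonds change when this nitrone meets this alkyne, and how high is the barrier of the step? In the nitrone `CC(=O)/[CH:1]=[N+:9](/C)[O-:5]`, C1 carries one hydrogen and an acetyl group, whose carbonyl carbon is bonded directly to C1. N9, the neighbour of C1, carries a methyl group and O5; N9 has the formal positive charge and O5 has the formal negative charge. C1 and N9 are joined by a double bond. In the alkyne `FC(F)(F)[C:3]#[CH:7]`, C3 carries a trifluoromethyl group and C7 carries one hydrogen, and these two carbons are joined by a triple bond. The product is drawn as `CC(=O)[C@@H:1]1[N:9](C)[O:5][C:3](C(F)(F)F)=[CH:7]1`.

As drawn, from left to right, this step is a 1,3-dipolar cycloaddition of a nitrone to an alkyne.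

Two bonds form, and no bond breaks as drawn. C1-C7 is a new bond, joining the carbon of the nitrone to the hydrogen-bearing carbon of the alkyne. O5-C3 is a new bond, joining the oxygen of the nitrone to the alkyne carbon that carries the trifluoromethyl group. C1-N9 drops to a single bond. C7-C3 drops to a double bond. N9 and O5 are drawn neutral in the product. All atoms of both reactants stand in one molecule on the right of the equation, with no by-product drawn. At the saddle point the reacting atoms C1, C7, C3, O5 and N9 form a ring of five atoms, and the carbonyl of the acetyl group is s-trans to the reacting C1-N9 double bond.

New in the product is a ring of five atoms containing three carbons, one nitrogen and one oxygen. C1 now bears four different partners and is a stereocentre, drawn in one configuration.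

Both barriers count from the separated molecules, at B3LYP-D3(BJ)/def2-SVP, with geometries and harmonic frequencies of that level, as ideal gases at 298.15 K and 1 atm each; in this class two molecules meet at the saddle point. Added here are the changes in zero-point energy and thermal enthalpy and the entropy term, which is minus the temperature times the change in entropy. 4.7 kcal/mol in electronic energy, 17.6 kcal/mol in free energy: a correction of +12.9 kcal/mol. By itself the entropy term is +12.5 kcal/mol: two molecules that moved freely are one unit at the saddle point, and that motion is now vibration. In the 201 reactions counted for this class the median correction is +13.1 kcal/mol, four in five from +12.0 kcal/mol to +14.2 kcal/mol; here it lies inside that range. A margin of 1.1 kcal/mol around the electronic barrier plus 13.1 kcal/mol took in at least four in five of these reactions: keep it for a further reaction. Here: 17.8 kcal/mol by the sum, 17.6 kcal/mol by the calculation: 0.2 kcal/mol apart, inside the margin.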